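`C[Si](C)(C)[C:8](C(=[OH+])[CH:7]=[CH2:3])=[CH2:4]`

The forecaster thought of a thermal electrocyclic ring closure the moment it saw the structures, with the two terminal alkene carbons C3 and C4 joining into a five-membered ring.

Reading the drawing first, for my own later use. The step is `C[Si](C)(C)[C:8](C(=[OH+])[CH:7]=[CH2:3])=[CH2:4]>>C[Si](C)(C)[C:8]1=C(O)[CH+:7][CH2:3][CH2:4]1`. C3 and C4 are the two methylene ends. C7 carries C3, C8 carries C4 and the trimethylsilyl group, and the protonated carbonyl carbon sits between C7 and C8. The new bond is C3-C4, and a ring of five carbons closes. C3-C7 drops to a single bond, C8-C4 drops to a single bond, the carbon-oxygen bond drops to a single bond, and the bond from C8 to the carbonyl carbon rises to a double bond. The reactant `[CH2:3]=[CH:7]C(=[OH+])[C:8](=[CH2:4])[Si](C)(C)C` has its formal positive charge on oxygen; the product `C[Si](C)(C)[C:8]1=C(O)[CH+:7][CH2:3][CH2:4]1` has it on C7, with the hydroxyl group on the ring carbon next to C7.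

Now the forecast's line of thought. The forecaster reasoned that protonation would make the five-carbon chain electron-poor, and that this would ease the closure compared with a neutral diene. It argued, mistakenly, that the hydroxyl group should help the product cation by donating into it; the hydroxyl sits on the middle carbon of the allyl cation and cannot take up the charge by resonance. It reasoned that the trimethylsilyl group on C8 should stabilize the positive charge as well. The forecaster concluded that the barrier should lie below that of a neutral pericyclic closure. It pictured C3 and C4 at the transition state at a distance typical of such closures. The forecaster reasoned that a closure forming a sigma bond and keeping a delocalized cation should be exothermic. It inferred that the transition state should not be late. The forecaster judged it central, with a partial bond length between those of the open and closed forms.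

On to the calculation, with the conventions noted first: barriers are counted from the reactant at its lowest located minimum; unless something else is named they are given in electronic energy, in the gas phase, at ωB97M-V/def2-TZVP//B3LYP-D3(BJ)/def2-SVP. The saddle point comes with a single imaginary frequency of 444i cm-1, and the path has a single stage. For the whole step there is a reaction energy in electronic energy between the separate, relaxed molecules of the two sides at ωB97M-V/def2-TZVP//B3LYP-D3(BJ)/def2-SVP in the gas phase that comes to -9.7 kcal/mol. The climb to the saddle point is the real question, and here the calculation has a barrier in electronic energy above the reactant at its lowest located minimum at ωB97M-V/def2-TZVP//B3LYP-D3(BJ)/def2-SVP in the gas phase that comes to 14.8 kcal/mol. The blind forecast of 14.0 kcal/mol for the barrier in electronic energy above the reactant at its lowest located minimum at ωB97M-V/def2-TZVP//B3LYP-D3(BJ)/def2-SVP in the gas phase came out 0.8 kcal/mol too low, which counts as a hit.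

Next, the geometry of the new bond. The yardstick is C3-C4 at 1.53 Å at the product end of the path. Against that stands C3-C4 at 2.11 Å at the transition state. The forecast of 2.15 Å for C3-C4 came out 0.04 Å too long, which counts as a hit.

Then the electronic side, and a note on terms so that I read these correctly later: the bond orders are of Wiberg's kind, in the IAO basis and the charges are IAO charges, at B3LYP-D3(BJ)/def2-SVP. The two carbons that join start out with a charge of -0.14 e on C3 at the reactant end of the path and a charge of -0.16 e on C4. The saddle point has a charge of -0.18 e on C3 at the transition state and a charge of -0.18 e on C4.

Three of the changing bonds stand as follows in the optimised saddle structure: C3-C4 with a bond order of 0.43, C3-C7 with a bond order of 1.44 and C8-C4 with a bond order of 1.44. C3-C4 has covered 41% of the way to its product bond order. As for the look of the saddle point, the blind forecast that the transition state would be central holds: the transition state is central.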